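`C=[C:6](C[N:5]=[C:8](C)C)[OH:3]`

At the saddle point of this step four reacting atoms, C6, O3, C8 and N5, stand in a ring, and you can pick them out in this reaction: `C=[C:6](C[N:5]=[C:8](C)C)[OH:3]>>C=[C:6]1C[N:5]1[C:8](C)(C)[OH:3]`. A class here gathers steps in which the same bonds change; in this step a carbon-nitrogen bond forms, a carbon-oxygen bond forms, a carbon-oxygen bond breaks and a carbon-nitrogen double bond becomes a single bond; its fellow members are steps that start from one molecule, from a public data set, recomputed here. For the class it counts which bonds change and which of them share an atom, nothing else in the molecule; no member has more than 9 non-hydrogen atoms.

What do you have in the reactant? One open-chain molecule that is an enol at one end and an imine at the other. C6 carries the hydroxyl oxygen O3 and a double bond to a terminal methylene carbon, and a single methylene carbon links C6 to N5. N5 is joined by its double bond to C8, and C8 carries two methyl groups.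

Which bonds must change? C6-O3 breaks and C8-O3 forms. C6-N5 forms, and C8-N5 drops to a single bond.

What is new in the product? You now have a three-membered ring made of C6, N5 and the methylene carbon between them. C6 bears no oxygen any more, and its double bond to the terminal methylene carbon now stands outside the ring. N5 bears C8 as its substituent, and C8 bears the hydroxyl group of O3 beside its two methyl groups.

Measured from the minimum at the reactant end of the path, the two barriers share one level, B3LYP-D3(BJ)/def2-SVP in the gas phase, which also gave geometries and harmonic frequencies; in this class one molecule passes through the saddle point. To the electronic barrier is added the change in zero-point energy, the energy that a molecule's vibrations keep even at absolute zero. -2.2 kcal/mol: that is the correction of this step, whose barrier is 90.7 kcal/mol in electronic energy and 88.5 kcal/mol with zero-point energy. Counted over 64 of the class's steps, the correction has a median of -2.2 kcal/mol; the middle four fifths reach from -3.2 kcal/mol to -1.3 kcal/mol; the step told here lies inside that range. A margin of 1.0 kcal/mol around the electronic barrier less 2.2 kcal/mol took in at least four in five of these steps: keep it for a further step. Here: 88.5 kcal/mol with the median correction, 88.5 kcal/mol by the calculation: 0.0 kcal/mol apart, inside the margin.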